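In `CC[C:5]#[N+:6][CH2-:3].FC(F)[C:9](C1CC1)=[O:1]>>CC[C:5]1=[N:6][CH2:3][O:1][C@@:9]1(C(F)F)C1CC1`, an ethyl group sits on C5, and C3 is a methylene end with a formal negative charge, next to the formally positive N6. The carbonyl carbon C9 carries a difluoromethyl group and a cyclopropyl ring, and the oxygen O1 is bonded to C9 alone. Partner A is `[CH2-:3][N+:6]#[C:5]CC`, which bears C3, C5 and N6, and partner B is `[O:1]=[C:9](C(F)F)C1CC1`, which bears O1 and C9.

As drawn, from left to right, this step is a 1,3-dipolar cycloaddition of a nitrile ylide to a carbonyl group.

Which bonds have to form, and which ring results? Two bonds form, C5-C9 and C3-O1. The product holds a ring of five atoms: C5, N6, C3, O1 and C9. C9-O1 drops to a single bond, and C5-N6 drops from a triple to a double bond.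

How long are the two forming bonds at the transition state? The optimised structure has 2.10 Å for C5-C9 and 2.50 Å for C3-O1 at the transition state. The same two bonds reach a C5-C9 distance of 1.54 Å at the product end of the path and a C3-O1 distance of 1.43 Å.

By bond order is meant the Wiberg bond order in the IAO basis, by charge the IAO charge, at B3LYP-D3(BJ)/def2-SVP. Which of the two new bonds has come further at the saddle point? Here the bond order of C5-C9 at the transition state, 0.36, is larger than that of C3-O1, 0.15. Put as progress, C5-C9 has covered 32% of the way to its product bond order at the transition state, and C3-O1 has covered 13% of the way to its product bond order. At the transition state, C3-O1 is less advanced than C5-C9.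

Where between reactant and product does this point lie? The transition state is early, and on average the two forming bonds stand at 23% of their change in bond order at the transition state.

Which motion carries the system across the saddle point? The calculation finds a single imaginary frequency of 185i cm-1. In that motion, C5-C9 makes up 36% of the stretching of the two forming bonds in the imaginary mode, and C3-O1 makes up 64% of the stretching of the two forming bonds in the imaginary mode.

Which partner gives electrons as the ring begins to close? Here partner A has given up 0.33 e of charge at the transition state, and partner B has taken up 0.33 e of charge at the transition state.

The energies come next, and the level is ωB97M-V/def2-TZVP//B3LYP-D3(BJ)/def2-SVP in the gas phase and the energies are given in electronic energy, unless something else is named; a barrier is counted from the complex of the two partners. What does it cost to bend each partner into shape? The electronic distortion energy of partner B at B3LYP-D3(BJ)/def2-SVP in the gas phase, 9.8 kcal/mol, is larger than that of partner A, 8.5 kcal/mol. Set against these costs stands an electronic interaction energy of -24.7 kcal/mol between the two distorted partners at the transition state at B3LYP-D3(BJ)/def2-SVP in the gas phase.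

How high is the barrier, then? The climb comes out as a 1.4 kcal/mol barrier in electronic energy above the complex of the two partners at ωB97M-V/def2-TZVP//B3LYP-D3(BJ)/def2-SVP in the gas phase.

And where does the step end, with the ring closed? The path closes with a reaction energy in electronic energy between the minima at the two ends of the path at ωB97M-V/def2-TZVP//B3LYP-D3(BJ)/def2-SVP in the gas phase that comes to -57.0 kcal/mol.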